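Let us start with what the forecaster could see: the drawn structures, the bonds that change, the level and the medium, and no number of the calculation. We put the step on the board: `C1CC1[C:1]#[N+:5][O-:3].Cl[CH:6]=[CH2:4]>>Cl[C@@H:6]1[O:3][N:5]=[C:1](C2CC2)[CH2:4]1`. The step drawn here, read from left to right, is a 1,3-dipolar cycloaddition of a nitrile oxide to an alkene. Partner A is `[O-:3][N+:5]#[C:1]C1CC1`, which bears C1, O3 and N5, and partner B is `[CH2:4]=[CH:6]Cl`, which bears C4 and C6.

Let us read the drawing slowly. On the left, C1 carries the cyclopropyl group and is bonded to N5, and N5 is bonded to O3. N5 has a formal plus charge and O3 a formal minus charge. On the alkene, C6 carries the chlorine and C4 is the methylene end. C1-C4 forms and O3-C6 forms. C4-C6 drops to a single bond. C1-N5, drawn triple on the left, is drawn double on the right. The product on the right contains a five-membered ring.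

What would somebody with only this drawing make of it? The forecaster reasoned that carbon-carbon bond formation would be the stronger interaction, and it expected the carbon-oxygen bond at the chlorine-bearing carbon to stay quite long. The forecaster judged that both forming distances would remain beyond their final values. It concluded that the transition state would be early for a strongly exothermic ring closure. For the barrier the forecaster thought that the cyclopropyl group would raise the dipole slightly in energy. It reasoned that the chlorinated alkene would be a fair partner for the dipole.

Now we open the calculation and go through it one item at a time. We begin with the new carbon-carbon contact, where the optimised saddle point has C1-C4 at 2.16 Å at the transition state. The forecast of 2.18 Å for C1-C4 proved 0.02 Å too long, which counts as a hit. At the other contact the same structure has O3-C6 at 2.38 Å. The forecast of 2.42 Å for O3-C6 proved 0.04 Å too long, which counts as a hit. For scale, we write beside these C1-C4 at 1.51 Å at the product end of the path and O3-C6 at 1.39 Å.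

Next we turn from lengths to bond orders, and by bond order is meant the Wiberg bond order in the IAO basis, by charge the IAO charge, at B3LYP-D3(BJ)/def2-SVP. The saddle point carries a C1-C4 bond order of 0.31 at the transition state and an O3-C6 bond order of 0.21. Elsewhere in the ring the structure has a C1-N5 bond order of 2.08, a C4-C6 bond order of 1.64 and an O3-N5 bond order of 1.40. How far does that take the two new bonds? C1-C4 has covered 32% of the way to its product bond order, and O3-C6 has covered 19% of the way to its product bond order. The two forming bonds have made 26% of their change in bond order on average. The blind forecast that the transition state would be early holds: this is an early transition state.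

Now we come to energies, and the convention goes on the board: unless the sentence names something else, read every energy as electronic energy at ωB97M-V/def2-TZVP on geometries from B3LYP-D3(BJ)/def2-SVP in the gas phase and every barrier as measured from the separated molecules. The whole step comes with a reaction energy of -53.2 kcal/mol in electronic energy between the separate, relaxed molecules of the two sides at ωB97M-V/def2-TZVP//B3LYP-D3(BJ)/def2-SVP in the gas phase. The climb splits into what each partner spends on distortion and what the two get back from their interaction: the 18.0 kcal/mol of electronic energy to distort partner A, the 4.1 kcal/mol of electronic energy to distort partner B and the electronic interaction energy of -12.7 kcal/mol between them add up to the barrier of 9.4 kcal/mol in electronic energy above the separated molecules at B3LYP-D3(BJ)/def2-SVP in the gas phase. Finally, the height of the climb: keeping the structures of the saddle point and of the minima on both sides as B3LYP-D3(BJ)/def2-SVP gave them, the barrier in electronic energy above the separated molecules in the gas phase is 9.4 kcal/mol at B3LYP-D3(BJ)/def2-SVP, 13.8 kcal/mol at B3LYP/6-31G(d), 14.4 kcal/mol at M06-2X/6-311+G(d,p), 11.1 kcal/mol at PBE0-D3(BJ)/def2-TZVP and 13.7 kcal/mol at ωB97M-V/def2-TZVP. The blind forecast of 12.5 kcal/mol for the barrier in electronic energy above the separated molecules at ωB97M-V/def2-TZVP//B3LYP-D3(BJ)/def2-SVP in the gas phase proved 1.2 kcal/mol too low, which counts as a hit.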